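`C[N+:4](=[CH2:9])[N-:6]C(=O)C(F)(F)F.CNC(=O)[CH:1]=[CH2:2]>>CNC(=O)[C@@H:1]1[N:6](C(=O)C(F)(F)F)[N:4](C)[CH2:9][CH2:2]1`

`C[N+:4](=[CH2:9])[N-:6]C(=O)C(F)(F)F.COC(=O)[CH:1]=[CH2:2]>>COC(=O)[C@H:1]1[N:6](C(=O)C(F)(F)F)[N:4](C)[CH2:9][CH2:2]1`

The pair shown is made of two reactions of a single class: each time, from left to right as drawn, a 1,3-dipolar cycloaddition of an azomethine imine to an alkene.

A single group separates the two structures: the methylcarbamoyl member has a methylcarbamoyl group on C1, where the methoxycarbonyl member has a methoxycarbonyl group. The left-hand side of each reaction holds two molecules. The first, common to both members, is the azomethine imine: N4 carries a positive formal charge, a methyl group and a double bond to the methylene carbon C9, and it is joined to N6, which carries a negative formal charge and a trifluoroacetyl group. The second is the alkene, with a double bond between C1 and the methylene carbon C2. The right-hand side of each reaction is one uncharged molecule with a five-membered ring. Around that ring run C1, N6, N4, C9 and C2, and C2 closes back onto C1. The new bonds are C9-C2 and N6-C1. C9-N4 drops to a single bond, and C2-C1 drops to a single bond. The changed group stands on C1 on both sides, and so on an atom whose bonds change: on the left-hand side C1 is an alkene carbon, on the right-hand side a ring carbon bonded to N6 and C2. The carbonyl carbon of the group is bonded directly to C1. The two groups part one atom further off, at the atom on that carbonyl carbon: a nitrogen bearing a hydrogen and a methyl group in the methylcarbamoyl member, an oxygen bearing a methyl group in the methoxycarbonyl member.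

Lower means more negative or less positive, and a lower member is named only where the two differ by more than 1.0 kcal/mol; only the kind of energy changes; level and medium stay B3LYP-D3(BJ)/def2-SVP and the gas phase; the structures of reactants and products were optimised once, at B3LYP-D3(BJ)/def2-SVP, and their harmonic frequencies come from that level too; a reaction energy is, for both members, the difference between the separate, relaxed molecules of the two sides, left-hand side subtracted from right-hand side; in the free energies the temperature is 298.15 K and each molecule is an ideal gas at 1 atm; both reactions join two molecules into one; the entropy lost with the free motion of two molecules enters only the free energy, with a plus sign.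

In electronic energy, -51.8 kcal/mol is computed as the reaction energy of the methylcarbamoyl member, -44.9 kcal/mol as that of the methoxycarbonyl member, so that the methylcarbamoyl member lies 6.9 kcal/mol lower.

In free energy the reaction energy of the methylcarbamoyl member is -31.5 kcal/mol and that of the methoxycarbonyl member -26.4 kcal/mol: the methylcarbamoyl member is lower in reaction energy by 5.1 kcal/mol.

The difference, the methoxycarbonyl member's reaction energy less the methylcarbamoyl member's, is itself a reaction energy: that of a formal exchange, the methoxycarbonyl member's reaction run forwards and the methylcarbamoyl member's run backwards.

The step from electronic energy to free energy changes the reaction energy of the methylcarbamoyl member by +20.3 kcal/mol and that of the methoxycarbonyl member by +18.5 kcal/mol; the difference was +6.9 kcal/mol and becomes +5.1 kcal/mol: a change of 1.8 kcal/mol.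

For this class the count runs over 288 pairs, which draw on 303 reactions: by size, reaction energies shift by 18.9 kcal/mol in the median and differences change by 0.5 kcal/mol; eight in ten differences change by no more than 0.9 kcal/mol; ranking is possible in electronic energy for 200 pairs: in free energy the ranking comes out the same in 175, opposite in none, too close to call in 25; this pair was itself counted for the class.

Given a further pair from this class, the difference in free energy can be put equal to the one in electronic energy, a rule that is off by 0.9 kcal/mol or less eight times out of ten; of the 200 ranked pairs the ranking survives in 175; a difference changes by 0.5 kcal/mol in the median, a reaction energy on its own shifts by 18.9 kcal/mol: at least twice as much; the counts compare one setting with the other and give no verdict on the harmonic treatment.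

The rule, applied to this pair, misses by 1.8 kcal/mol, outside the 0.9 kcal/mol allowed; in electronic energy as in free energy, the lower reaction energy belongs to the methylcarbamoyl member.

How often such an estimate holds was counted on some computed cases of the class; for further cases it may hold less often.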